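Which groups sit on the reacting atoms? You can read them off the reaction as drawn: `CC(C)(C)[C:7](=O)[O:3]/[C:4](C)=[CH:9]\[C:6](C(F)(F)F)=[O:1]>>CC(C)(C)[C:7](=O)[O:1]/[C:6](C(F)(F)F)=[CH:9]\[C:4](C)=[O:3]`. The step drawn here, read from left to right, is a 1,5-shift of an acyl group between the two oxygens of an enol ester of a 1,3-dicarbonyl compound.

Start at the acyl carbon, C7. It carries a tert-butyl group and its own carbonyl oxygen, and that oxygen bears no label. Its remaining bond goes to O3, the oxygen that links the acyl group to C4. What does C4 carry? A methyl group, and a double bond to C9. C9 bears one hydrogen and is joined by a single bond to C6. C6 carries a trifluoromethyl group and a double bond to O1. You now have a chain of five atoms, O3, C4, C9, C6 and O1, with the acyl group on the oxygen at the methyl end and a bare carbonyl oxygen at the trifluoromethyl end.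

What has to change? O1-C7 forms and O3-C7 breaks. In the same step, C4-O3 rises to a double bond and C6-C9 rises to a double bond, while O1-C6 drops to a single bond and C9-C4 drops to a single bond. Which groups stay where they are? The tert-butyl group stays on C7, the methyl group on C4, the hydrogen on C9 and the trifluoromethyl group on C6.

The product, `C[C:4](=[O:3])/[CH:9]=[C:6](\[O:1][C:7](=O)C(C)(C)C)C(F)(F)F`, has the acyl group on O1. C6 now bears that oxygen and a double bond to C9, and C4 is a carbonyl carbon with O3 as its carbonyl oxygen.

Geometries from B3LYP-D3(BJ)/def2-SVP; on them electronic energies in the gas phase, barriers from the reactant at its lowest located minimum. From B3LYP-D3(BJ)/def2-SVP to B3LYP-D3(BJ)/def2-TZVP this step's barrier goes from 12.2 kcal/mol to 12.2 kcal/mol: by 0.0 kcal/mol. For that change the class's median is -0.1 kcal/mol over 160 steps computed alike; eight of ten lie between -0.5 kcal/mol and +0.7 kcal/mol; this step lies inside that span. A small median move, -0.1 kcal/mol: on a next step of this class computed alike allow for 0.8 kcal/mol around the barrier at B3LYP-D3(BJ)/def2-SVP with the median added: so near the sum came to the barrier at B3LYP-D3(BJ)/def2-TZVP in eight of ten or more of these steps. On this step itself 12.2 kcal/mol with the median added gives 12.1 kcal/mol, 0.1 kcal/mol from the 12.2 kcal/mol at B3LYP-D3(BJ)/def2-TZVP: within that allowance.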